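A: Read the reactant `O=[C:1]1O[CH:5]1[CH2:9][O:4]O` as drawn. C1 is a carbonyl carbon inside a three-membered ring, bonded to the ring oxygen and to C5. C5 is the other ring carbon, and it carries the methylene carbon C9. C9 bears O4, and O4 is bonded to a hydroxyl oxygen, which makes the side arm a hydroperoxide.

B: And the product?

A: The product is `O=[C:1](O[CH:5]=[CH2:9])[O:4]O`. The ring oxygen links C1 and C5 on both sides of the equation. In the product C1 has its carbonyl oxygen, that linking oxygen and O4, and the hydroperoxy unit hangs on C1.

B: Then list the changes.

A: C5-C1 breaks. C9-O4 breaks. C1-O4 forms. C5-C9 rises to a double bond. The four reacting atoms C1, C5, C9 and O4 make a ring of four at the saddle point.

B: What would one expect from the drawings alone, with no calculation at hand?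

A: The forecaster reasoned that the ring bond between the two carbons would be the weakest bond of the set. It thought that stretching this bond would create a separation of charge, and that this separation would trigger the remaining changes. The side-arm bond to oxygen was thought to be an ordinary bond that would let go only once the carbonyl carbon had begun to accept the oxygen. The forecaster concluded that the ring bond should be further along at the saddle point and should be stretched further than the carbon-oxygen bond.

B: And the height of the barrier?

A: The forecaster argued that a shift through four centres should be geometrically awkward. It reasoned that opening the small ring and the good leaving and accepting abilities of the groups would offset a part of that cost.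

B: Now the geometry at the saddle point.

A: The calculation gives lengths of 1.72 Å for C5-C1 and 1.84 Å for C9-O4 and 1.73 Å for C1-O4 at the transition state.

B: How do the two length estimates compare with that?

A: On the ring bond: the forecast of 2.15 Å for C5-C1 was 0.43 Å too long. On the side-arm bond: the forecast of 1.95 Å for C9-O4 was 0.11 Å too long, which counts as a hit.

B: A length alone does not tell how far a bond has changed. What is the yardstick?

A: For that, the charges are IAO charges and the bond orders are of Wiberg's kind, in the IAO basis, at B3LYP-D3(BJ)/def2-SVP on the data set's geometries. The calculation finds a C5-C1 bond order of 0.48 at the transition state and a C9-O4 bond order of 0.49.

B: And the bond that forms, and the bond between C5 and C9?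

A: The calculation gives a C1-O4 bond order of 0.51 and a C5-C9 bond order of 1.32.

B: As shares of each bond's change?

A: On the two breaking bonds: C5-C1 stands at 48% of its change in bond order, and C9-O4 stands at 50% of its change in bond order. On the forming bond: C1-O4 stands at 49% of its change in bond order.

B: Which of the breaking bonds has come further, then?

A: On that pair: the blind forecast that C5-C1 would be further along than C9-O4 at the transition state does not hold: at the transition state, C9-O4 and C5-C1 are about equally far along.

B: Where does that place the saddle point between the two sides?

A: By the calculation, this is a central transition state.

B: The forecaster spoke of charge separation. What do C1 and C5 carry?

A: The calculation puts a charge of 0.61 e on C1 at the transition state and a charge of -0.06 e on C5.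

B: Before any energy, state the convention.

A: Throughout, barriers are counted from the reactant as the data set optimised it on its own; unless something else is named they are given in electronic energy, in the gas phase, at B3LYP-D3/TZVP. The saddle point and the energies, at B3LYP-D3/TZVP, come from the RGD1 data set, which assigned the saddle point to this reaction with a trained classifier and reports no path followed from it at a DFT level; ours, on the data set's geometries, are the bond orders and charges, at B3LYP-D3(BJ)/def2-SVP. The data set lists this step in the opposite direction: the side told here as the reactant is the one that it lists as the product, and the barrier told here is counted from the data set's own energies of the saddle point and of that side.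

B: How high is the barrier?

A: The calculation gives a 53.8 kcal/mol barrier in electronic energy at B3LYP-D3/TZVP in the gas phase (above the reactant as the data set optimised it on its own).

B: And the estimate?

A: On the barrier: the blind forecast of 38.0 kcal/mol for the barrier in electronic energy at B3LYP-D3/TZVP in the gas phase (above the reactant as the data set optimised it on its own) was 15.8 kcal/mol too low.

B: How do the two sides compare in energy?

A: The calculation gives a reaction energy in electronic energy at B3LYP-D3/TZVP in the gas phase (between the molecules of the two sides, each as the data set optimised it on its own) that comes to -24.5 kcal/mol.

B: And the way back?

A: For the back reaction the calculation gives a reverse barrier of 78.3 kcal/mol in electronic energy at B3LYP-D3/TZVP in the gas phase (above the product as the data set optimised it on its own).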